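Picture what the forecaster had in hand: the two drawn structures, the list of bonds that change, the method and the medium. What was hidden? Every number of the calculation.

You can read the drawings yourself. The reactant is `C/[C:6](=[O+:7]/[NH-:1])[N:3](C)[CH3:5]`, the product `C/[C:6]([O:7][NH:1][CH3:5])=[N:3]/C`. In the reactant O7 carries a formal positive charge and N1, bonded to O7, a formal negative one. N3 bears two methyl groups, and one of them is C5. Between the two drawings C5-N3 breaks and C5-N1 forms. As drawn, C6-N3 rises to a double bond and C6-O7 drops to a single bond. Which atoms take part? C5, N3, C6, O7 and N1, a ring of five atoms at the transition state.

How did the reasoning run? The forecaster pictured a displacement at the methyl carbon with both nitrogens tied into that ring. It reasoned that the angle at the methyl carbon would be bent away from the linear arrangement such a displacement should want. The forecaster thought the separated charges of the reactant would be the driving force. It reasoned that N1 would be a strong nucleophile, and that N3 should be able to depart because the neighbouring carbon-nitrogen bond would become double and the positive charge would be quenched. The product was expected to lie below the reactant. Against this the forecaster argued that the bent ring and the reluctance of a methyl group to migrate between heteroatoms should cost energy, and it guessed its barrier from that balance. For the geometry it expected the forming bond to be the longer of the two. The forecaster judged that the bond exchange would be close to symmetric, and it guessed a central transition state.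

Now the saddle point itself. The calculation gives C5-N1 at 2.30 Å and C5-N3 at 2.12 Å at the transition state. A word on conventions: the bond orders are of Wiberg's kind, in the IAO basis and the charges are IAO charges, at B3LYP-D3(BJ)/def2-SVP on the data set's geometries. The calculation gives a C5-N1 bond order of 0.47 at the transition state and a C5-N3 bond order of 0.45. On how far each has come: C5-N1 has made 45% of its change in bond order, and C5-N3 has made 55% of its change in bond order. For the two flanking bonds it gives a C6-N3 bond order of 1.48 and a C6-O7 bond order of 1.20.

How high is the climb? Before any energy you need the convention: barriers are counted from the reactant as the data set optimised it on its own; unless something else is named they are given in electronic energy, in the gas phase, at B3LYP-D3/TZVP. Bond orders and charges are ours, at B3LYP-D3(BJ)/def2-SVP on the geometries of the RGD1 data set; the energies are that set's own, at B3LYP-D3/TZVP; the set assigned the saddle point to this reaction with a trained classifier, and it reports no path followed from it at a DFT level. The calculation gives a barrier of 42.5 kcal/mol in electronic energy at B3LYP-D3/TZVP in the gas phase (above the reactant as the data set optimised it on its own). For the whole step it gives a reaction energy of -43.9 kcal/mol in electronic energy at B3LYP-D3/TZVP in the gas phase (between the molecules of the two sides, each as the data set optimised it on its own). For the way back it gives an 86.4 kcal/mol reverse barrier in electronic energy at B3LYP-D3/TZVP in the gas phase (above the product as the data set optimised it on its own).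

Now take the items one by one. On the forming bond: the blind forecast of 2.15 Å for C5-N1 at the transition state was 0.15 Å too short, which counts as a hit. On the breaking bond: the forecast of 2.00 Å for C5-N3 was 0.12 Å too short, which counts as a hit. On the position of the saddle point: the blind forecast that the transition state would be central holds: the transition state is central. On the barrier: the blind forecast of 27.0 kcal/mol for the barrier in electronic energy at B3LYP-D3/TZVP in the gas phase (above the reactant as the data set optimised it on its own) was 15.5 kcal/mol too low.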